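`C=C/[CH:7]=[CH:6]\[CH:5]=[CH:4]/[CH2:3]C(=O)OCC>>C=C[CH2:7]/[CH:6]=[CH:5]\[CH:4]=[CH:3]\C(=O)OCC` and `C=C/[CH:7]=[CH:6]\[CH:5]=[CH:4]/[CH2:3]C(F)(F)F>>C=C[CH2:7]/[CH:6]=[CH:5]\[CH:4]=[CH:3]\C(F)(F)F`.

Read from left to right, both reactions drawn here are of one class: each is a [1,5]-sigmatropic hydrogen shift.

One swap separates the two structures: the ethoxycarbonyl member has an ethoxycarbonyl group on C3, and the trifluoromethyl member has a trifluoromethyl group there. Everything else in the drawings is identical. Each reactant is an open-chain triene: a terminal vinyl group attached to C7, double bonds at C6-C7 and C4-C5, and then C3, a methylene carbon that holds H3 and the varied group. Both members share one drawn change. H3-C3 breaks and H3-C7 forms, which carries H3 across the five-carbon stretch from C3 to C7. Along that stretch, C3-C4 rises to a double bond, C4-C5 drops to a single bond, C5-C6 rises to a double bond and C6-C7 drops to a single bond. The varied group stays bonded to C3, so it sits directly on a reacting atom, one end of the breaking bond. Each product is a diene running from C3 to C6, with the varied group on its C3 end; C7 is now a methylene carbon, holding the former H3, that links this diene to the untouched vinyl group.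

Electronic energy and the level B3LYP-D3(BJ)/def2-SVP apply to every barrier here; each structure is the one optimised in the gas phase, with the solvent model added by a single-point calculation; either member's barrier starts from the reactant at its lowest located minimum; a gap is called only where it is larger than 1.0 kcal/mol.

In the gas phase one finds a barrier of 36.4 kcal/mol for the ethoxycarbonyl member and of 40.3 kcal/mol for the trifluoromethyl member; the gap is 3.9 kcal/mol, and the lower barrier is the ethoxycarbonyl member's.

The barriers in a conductor-like polarizable continuum model of acetonitrile are 36.9 kcal/mol for the ethoxycarbonyl member and 41.5 kcal/mol for the trifluoromethyl member, a gap of 4.6 kcal/mol with the ethoxycarbonyl member as the lower.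

The ethoxycarbonyl member's barrier moves by +0.5 kcal/mol from the gas phase to the conductor-like model of acetonitrile, the trifluoromethyl member's by +1.2 kcal/mol; the gap between the two, counted as the trifluoromethyl member's barrier less the ethoxycarbonyl member's, changes from +3.9 kcal/mol to +4.6 kcal/mol, by 0.7 kcal/mol.

Among 155 counted pairs that 114 reactions of the class form, the same change of medium moves a barrier by 0.4 kcal/mol in the median and a pair's gap by 0.2 kcal/mol, sizes without sign; eight of ten gaps move by 0.6 kcal/mol or less; the order that is called in the gas phase, in 61 pairs, stands in the conductor-like model of acetonitrile in 56, is turned round in none and is too close to call in 5; the count takes in this pair too.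

Where a further pair of the class comes in, the gap in the conductor-like model of acetonitrile is estimated as the gap in the gas phase, plus or minus 0.6 kcal/mol in eight cases of ten; a single barrier is another matter: its median move, 0.4 kcal/mol, is at least twice the gap's, 0.2 kcal/mol; the 0.6 kcal/mol comes from the spread of the gaps' moves and says nothing of the error of the continuum model.

The gap of this pair moves by 0.7 kcal/mol, which lies beyond the 0.6 kcal/mol that covers eight cases of ten; and the order stands: the lower barrier is the ethoxycarbonyl member's in the gas phase and in the conductor-like model of acetonitrile.

How often such an estimate holds was counted on some computed cases of the class; for further cases it may hold less often.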